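To break in `C[C@@]1(C2CC2)C[C@@H:5]2[C:4](=O)[O:7][C@H:2]1[CH:3]=[CH:1]2>>O=[C:4]=[O:7].C[C@@]1(C2CC2)C[CH:5]=[CH:1][CH:3]=[CH:2]1`: C5-C4 and C2-O7. To make: a second bond on each of C5-C1, C3-C2 and O7-C4, while C1-C3 drops to a single bond. As drawn, from left to right, this step is a retro-Diels-Alder loss of carbon dioxide from the bicyclic adduct of a 2-pyrone and an alkene. The reactant is a bicyclic skeleton with C5 and C2 as its bridgeheads. Three two-atom bridges join them. One is the ester group, C4 and O7, with C4 carrying the carbonyl oxygen and bonded to C5, and O7 bonded to C2. The second is C1 and C3, the one carbon-carbon double bond of the reactant. The third is a methylene on C5 plus a ring carbon on C2, and that ring carbon bears a methyl group and a cyclopropyl group. C5 and C2 each carry one hydrogen. Two molecules stand on the product side. C4 and O7 leave as carbon dioxide. The other product is a six-membered ring, with C5, C1, C3 and C2 as its four diene carbons.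

Every barrier is taken from the reactant at its lowest located minimum; the barriers told here are electronic energies, all at B3LYP-D3(BJ)/def2-SVP; nothing was optimised in a solvent model: the gas-phase geometries are kept, and the energy in such a model is computed on them as they are. This step has a barrier of 32.5 kcal/mol in the gas phase and one of 30.7 kcal/mol in a conductor-like polarizable continuum model of acetonitrile, and the shift is -1.8 kcal/mol. With 400 steps of this class counted, the shift of the barrier has -1.8 kcal/mol as its median and -2.4 kcal/mol to -0.8 kcal/mol as the span of eight in ten; this step belongs to those counted and lies within that span. Should a further step of the class come up, the class's rule gives that step's barrier in the conductor-like model of acetonitrile as the one in the gas phase less 1.8 kcal/mol, the margin being 1.0 kcal/mol (so far does the span reach from its median); the margin tells how well the one medium's barrier can stand in for the other's, nothing on the continuum model's accuracy; at 1.0 kcal/mol the margin is over half of the median's 1.8 kcal/mol: the rule says which way the barrier shifts rather than how far. Put to this step, the rule gives 32.5 kcal/mol less 1.8 kcal/mol, or 30.7 kcal/mol: to the tenth the barrier computed in the conductor-like model of acetonitrile; had nothing been taken off, 1.8 kcal/mol would lie between the two. B3LYP-D3(BJ)/def2-SVP puts this step's gas-phase barrier too low: on the same geometries ωB97M-V/def2-TZVP gives 39.5 kcal/mol.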